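On seeing `CC/[CH:6]=[N+:8](\C)[CH2-:1].C/[CH:9]=[CH:7]/CC#N>>CC[C@@H:6]1[N:8](C)[CH2:1][C@@H:7](CC#N)[C@@H:9]1C`, the forecaster thought first of the two carbon ends of the chain C1, N8, C6. The step drawn here, read from left to right, is a 1,3-dipolar cycloaddition of an azomethine ylide to an alkene. Partner A is `[CH2-:1]/[N+:8](C)=[CH:6]/CC`, which bears C1, C6 and N8, and partner B is `C/[CH:9]=[CH:7]/CC#N`, which bears C7 and C9. As drawn, the new bonds C6-C9 and C1-C7 close a five-membered ring that holds N8, while C9-C7 drops to a single bond and C6-N8 drops to a single bond. C1 bears two hydrogens and no carbon group, C6 bears an ethyl group, N8 a methyl group, C9 a methyl group and C7 a cyanomethyl group.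

The forecaster reasoned that C1 would be the more carbanion-like end of partner A. It expected the unsubstituted C1 to have the freer approach. It expected C6 to approach C9 with an ethyl group on one atom and a methyl group on the other. The forecaster concluded that C1-C7 should be the more advanced bond at the transition state and that C6-C9 should lag. The forecaster assumed that partner A would be a high-lying dipole that would react readily because its ends should carry no stabilizing group. It judged partner B to be unactivated as well. It reasoned that the cyano group would pull only weakly from one carbon away from the double bond. The forecaster concluded that the step should rely on the dipole's own reactivity. It expected a barrier above the separated molecules because partner B should offer no real electronic bias. The forecaster expected an early transition state because the step should be strongly exothermic and both forming bonds should stay long.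

The optimised transition state has a C6-C9 distance of 2.52 Å at the transition state, and the forecast of 2.38 Å for C6-C9 turned out 0.14 Å too short, which counts as a hit. Across the other new bond the same structure shows a C1-C7 distance of 2.56 Å; the forecast of 2.22 Å for C1-C7 turned out 0.34 Å too short. C1-C7 at the transition state, 2.56 Å, is longer than C6-C9, 2.52 Å. The closed ring carries a C6-C9 distance of 1.57 Å at the product end of the path and a C1-C7 distance of 1.55 Å.

How far have the bonds come in electronic terms? Bond orders answer that question, and the charges are IAO charges and the bond orders are of Wiberg's kind, in the IAO basis, at B3LYP-D3(BJ)/def2-SVP. For the new bonds the structure shows a bond order of 0.22 for C6-C9 at the transition state and a bond order of 0.22 for C1-C7. Inside the partners the computed values are a bond order of 1.34 for C6-N8, a bond order of 1.67 for C9-C7 and a bond order of 1.31 for C1-N8. On average the two forming bonds stand at 18% of their change in bond order, and at the transition state, C6-C9 and C1-C7 are about equally far along. The blind forecast that the transition state would be early holds: this is an early transition state.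

Charge comes next. Partner A has given up 0.15 e of charge at the transition state, and partner B has taken up 0.15 e of charge at the transition state. Atom by atom, the calculation places -0.40 e on C1 at the reactant end of the path and -0.33 e on C1 at the transition state. The other end of partner A shows -0.18 e on C6 at the reactant end of the path and -0.13 e on C6 at the transition state. On partner B one alkene carbon has -0.13 e on C9 at the reactant end of the path and -0.16 e on C9 at the transition state. The other alkene carbon shows -0.15 e on C7 at the reactant end of the path and -0.17 e on C7 at the transition state.

The frontier orbitals of the separate partners belong beside these charges. Partner A has the HOMO of partner A at -4.0 eV at B3LYP-D3(BJ)/def2-SVP and the LUMO of partner A at 0.0 eV at B3LYP-D3(BJ)/def2-SVP. Partner B has the HOMO of partner B at -7.2 eV at B3LYP-D3(BJ)/def2-SVP and the LUMO of partner B at 0.1 eV at B3LYP-D3(BJ)/def2-SVP. The gap from the HOMO of partner B to the LUMO of partner A at B3LYP-D3(BJ)/def2-SVP, 7.2 eV, is larger than the gap from the HOMO of partner A to the LUMO of partner B at B3LYP-D3(BJ)/def2-SVP, 4.0 eV.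

Energies now enter. Unless the sentence names something else, read every energy as electronic energy at ωB97M-V/def2-TZVP on geometries from B3LYP-D3(BJ)/def2-SVP in the gas phase and every barrier as measured from the separated molecules. Deforming each partner to its shape at the saddle point has a price: the electronic distortion energy of partner B at B3LYP-D3(BJ)/def2-SVP in the gas phase, 5.5 kcal/mol, is larger than that of partner A, 4.3 kcal/mol. The two partners then meet with an electronic interaction energy of -16.7 kcal/mol between the two distorted partners at the transition state at B3LYP-D3(BJ)/def2-SVP in the gas phase. The step as a whole carries a reaction energy of -77.9 kcal/mol in electronic energy between the separate, relaxed molecules of the two sides at ωB97M-V/def2-TZVP//B3LYP-D3(BJ)/def2-SVP in the gas phase. The climb to the saddle point comes out as a barrier that comes to 2.5 kcal/mol in electronic energy above the complex of the two partners at ωB97M-V/def2-TZVP//B3LYP-D3(BJ)/def2-SVP in the gas phase. For the saddle point itself the calculation gives a barrier that comes to -4.1 kcal/mol in electronic energy above the separated molecules at ωB97M-V/def2-TZVP//B3LYP-D3(BJ)/def2-SVP in the gas phase. The blind forecast of 11.0 kcal/mol for the barrier in electronic energy above the separated molecules at ωB97M-V/def2-TZVP//B3LYP-D3(BJ)/def2-SVP in the gas phase turned out 15.1 kcal/mol too high. Counted from the separated molecules this barrier is negative: the two first bind to a complex 6.6 kcal/mol below them, and the saddle point still lies below where they started.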